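`C[NH:9][CH:4]=O.C=[CH:1][NH:7]N`

Look at the ring in which the bonds change: at the saddle point the reacting atoms C1, N9, C4 and N7 close a ring of four atoms. You can read the partners off the drawn structures. In `C[NH:9][CH:4]=O` the nitrogen N9 carries a methyl group and is bonded to the formyl carbon C4. In `C=[CH:1][NH:7]N` the vinyl carbon C1 is bonded to N7, and N7 carries an amino group. What has to happen? N9-C1 forms and C4-N7 forms, while N7-C1 breaks and N9-C4 breaks. The two nitrogens swap their carbon partners, and you end with `C=[CH:1][NH:9]C` and `N[NH:7][CH:4]=O`. Count the changes: two bonds form and two bonds break.

Now the open questions. How high is the barrier of such a four-atom exchange? And how far does the number depend on the level that you ask? Before any energy you need the convention: the level is B3LYP-D3(BJ)/def2-SVP in the gas phase and the energies are given in electronic energy, unless something else is named; a barrier is counted from the separated molecules. The saddle point and the minima on both sides were optimised at that level only, and every other level is a single point on those structures.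

Take the barriers one level after another: keeping the structures of the saddle point and of the minima on both sides as B3LYP-D3(BJ)/def2-SVP gave them, the barrier in electronic energy above the separated molecules in the gas phase is 59.0 kcal/mol at B3LYP-D3(BJ)/def2-SVP, 66.2 kcal/mol at B3LYP/def2-SVP and 61.5 kcal/mol at M06-2X/def2-TZVP.

Next the balance between the two sides. With the geometry's own level you obtain a reaction energy of 1.1 kcal/mol in electronic energy between the separate, relaxed molecules of the two sides at B3LYP-D3(BJ)/def2-SVP in the gas phase. Leaving out the dispersion term, the calculation finds a reaction energy of 1.1 kcal/mol in electronic energy between the separate, relaxed molecules of the two sides at B3LYP/def2-SVP//B3LYP-D3(BJ)/def2-SVP in the gas phase. The third level yields a reaction energy of 0.5 kcal/mol in electronic energy between the separate, relaxed molecules of the two sides at M06-2X/def2-TZVP//B3LYP-D3(BJ)/def2-SVP in the gas phase.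

What does the dispersion term do to the climb? Here, at B3LYP-D3(BJ)/def2-SVP, in electronic energy, the D3(BJ) dispersion term lowers the barrier, counted from the separated molecules, by 7.2 kcal/mol. And the remaining level? For this saddle point, set against B3LYP-D3(BJ)/def2-SVP, M06-2X/def2-TZVP//B3LYP-D3(BJ)/def2-SVP raises the barrier, counted from the separated molecules, by 2.5 kcal/mol, both in electronic energy in the gas phase.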